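Start with what you can read off the drawing, `C[C:4]1=[C:7](c2ccoc2)[CH2:3][C:9](=O)[O:8][CH2:1]1>>C[C:4]([C:7](c1ccoc1)=[CH2:3])=[CH2:1].O=[C:9]=[O:8]`: C4 carries a methyl group, C7 carries a furan ring, and these two carbons share the double bond of the six-membered ring.

The step drawn here, read from left to right, is a retro-hetero-Diels-Alder loss of carbon dioxide from a 3,6-dihydro-2-pyranone to a diene.

What else does the reactant hold? Go round the ring and you meet C1, O8, C9, C3, C7 and C4 in turn. C9 is the carbonyl carbon of the ring ester, with O8 as its ring oxygen and the other oxygen doubly bonded to it outside the ring. C3 and C1 are methylene carbons: C3 stands between C7 and C9, and C1 stands between C4 and O8.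

Which bonds change? C3-C9 breaks and C1-O8 breaks, so the ring opens and C9 leaves with both its oxygens. O8-C9 rises to a double bond, and that gives you carbon dioxide, `O=C=O`. And the carbon part? C3-C7 rises to a double bond, C4-C1 rises to a double bond, and C7-C4 drops to a single bond. What you now hold is the diene `[CH2:1]=[C:4](C)[C:7](=[CH2:3])c1ccoc1`, with C3 and C1 as its methylene ends.

The two barriers are taken from the reactant at its lowest located minimum; one level serves throughout, B3LYP-D3(BJ)/def2-SVP in the gas phase, for geometries and harmonic frequencies too; in this class one molecule passes through the saddle point. No vibration is ever at rest; what all of them keep at absolute zero is the zero-point energy, and its change enters the barrier. A correction of -2.0 kcal/mol leads from this step's barrier of 37.4 kcal/mol in electronic energy to 35.4 kcal/mol with zero-point energy. Among 491 steps of this class the correction runs from -2.8 kcal/mol to -2.1 kcal/mol in four cases of five, with -2.5 kcal/mol as its median; the step told here lies over that range. An estimate for a further step of the class: its electronic barrier with 2.5 kcal/mol taken off, give or take 0.4 kcal/mol; at least four counted steps in five bear that out. Checked on this step itself: 34.9 kcal/mol from the rule, 35.4 kcal/mol from the calculation, a distance of 0.5 kcal/mol, outside the margin.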